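The forecaster reasoned from `OC[C:2]#[C:5][C@H:3]1C[NH:1]1>>OC[C:2]1=[C:5]=[CH:3]C[NH:1]1` that this would be a shift of the nitrogen across the alkyne.

As drawn, the three-membered ring holds N1, C3 and a methylene group, and C3 carries the alkyne. C3-N1 breaks, and N1 forms a new bond to C2, the carbon at the other end of the alkyne, which bears the hydroxymethyl group. C2-N1 closes a five-membered ring. The triple bond C2-C5 is a double bond in the drawn product, and C5-C3 gains double-bond character, so C2, C5 and C3 stand in a row joined by two double bonds.

How hard should this step be? The forecaster expected the three-membered ring to make the break of C3-N1 cheaper than in an open-chain amine. It expected the five-membered ring with its two cumulated double bonds to be a poor place to arrive. The alkyne would also have to bend a good deal before C2-N1 could begin to form, and that bending should add to the barrier.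

What should the transition state look like? The forecaster reasoned that such a poor product would pull the transition state toward itself. The forecaster concluded that the transition state should be late. C3-N1 should already be stretched at that point, and C2-N1 should still be longer than its final value though clearly forming.

How high is the climb, then? Unless something else is named, an energy here is an electronic energy at ωB97M-V/def2-TZVP on geometries from B3LYP-D3(BJ)/def2-SVP in the gas phase, and a barrier is counted from the minimum at the reactant end of the path. The calculation gives a barrier in electronic energy above the minimum at the reactant end of the path at ωB97M-V/def2-TZVP//B3LYP-D3(BJ)/def2-SVP in the gas phase that comes to 77.1 kcal/mol. The blind forecast of 44.0 kcal/mol for the barrier in electronic energy above the minimum at the reactant end of the path at ωB97M-V/def2-TZVP//B3LYP-D3(BJ)/def2-SVP in the gas phase lies 33.1 kcal/mol under the calculated value.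

And the energy balance of the step? The path closes with a reaction energy in electronic energy between the minima at the two ends of the path at ωB97M-V/def2-TZVP//B3LYP-D3(BJ)/def2-SVP in the gas phase that comes to -2.4 kcal/mol. At this level the step is slightly downhill, so the forecast of a poor, high-lying product does not hold.

Where do the two bonds stand at the saddle point? The optimised structures hold a C3-N1 distance of 1.48 Å at the reactant end of the path and then a C3-N1 distance of 2.10 Å at the transition state. The forecast of 2.10 Å for C3-N1 is exactly the calculated value and counts as a hit. For the new bond, the path holds a C2-N1 distance of 1.33 Å at the product end of the path and, at the saddle point, a C2-N1 distance of 2.23 Å at the transition state. The forecast of 1.85 Å for C2-N1 is 0.38 Å shorter than the calculated value.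

What motion carries the atoms over the top? At the transition state the reacting atoms form a ring of four atoms. The saddle point has a single imaginary frequency of 425i cm-1, and the path runs in one stage. C2-N1 makes up 74% of the stretching of the two forming and breaking bonds in the imaginary mode; C3-N1 makes up 26% of the stretching of the two forming and breaking bonds in the imaginary mode.

How does the charge move? Here by bond order is meant the Wiberg bond order in the IAO basis, by charge the IAO charge, at B3LYP-D3(BJ)/def2-SVP. The nitrogen passes through a charge of -0.40 e on N1 at the reactant end of the path and a charge of -0.54 e on N1 at the transition state. Carbon C2 shows a charge of -0.08 e on C2 at the reactant end of the path and a charge of 0.06 e on C2 at the transition state. Carbon C3 shows a charge of -0.04 e on C3 at the reactant end of the path and a charge of 0.10 e on C3 at the transition state.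

How far has each bond come at the saddle point? The optimised structure has C2-N1 with a bond order of 0.29 and C3-N1 with a bond order of 0.28. Along the carbon row stand C2-C5 with a bond order of 2.03 and C5-C3 with a bond order of 1.23. C2-N1 stands at 17% of its change in bond order, and C3-N1 stands at 81% of its change in bond order. The two forming and breaking bonds have made 49% of their change in bond order on average. The blind forecast that the transition state would be late does not hold: this is a central transition state.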